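How high is the barrier of this step, and how far does it differ from one setting of the calculation to another?

Begin with the drawing: `O=C(c1ccc([C:7]#[N+:5][S-:1])cc1)C(F)(F)F.Br[C:6]#[CH:3]>>O=C(c1ccc(-[c:7]2[n:5][s:1][c:6](Br)[cH:3]2)cc1)C(F)(F)F`. C7 carries a benzene ring, and para to C7 on that ring sits a trifluoroacetyl group, a ketone carbonyl whose outer carbon bears three fluorine atoms. C7 is joined by a triple bond to N5, which bears a formal plus charge. N5 is joined to S1, which bears a formal minus charge and has no other neighbour. That gives a chain of three atoms, C7, N5 and S1, with a benzene ring on one end and a bare sulfur on the other.

The partner is a small alkyne. C6 carries bromine, C3 carries hydrogen, and a triple bond joins the two carbons. Each alkyne carbon has just that one substituent.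

Now turn to the right-hand side. The product as drawn holds a five-membered ring of one sulfur, one nitrogen and three carbons. Reading round that ring gives C7, N5, S1, C6, C3 and back to C7. Two bonds form: C7-C3 joins the carbon bearing the benzene ring to the carbon bearing hydrogen, and S1-C6 joins sulfur to the carbon bearing bromine. As drawn, no bond breaks. In the product, S1 has N5 and C6 as neighbours, and C7 has N5, C3 and the benzene ring. Bromine stays on C6 and hydrogen stays on C3. The trifluoroacetyl group stands in the product as it stood on the left. The formal plus and minus charges of the left-hand drawing are absent from the product.

So the question becomes: what does it cost to reach the saddle point on the way to this ring?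

Energies are electronic, at B3LYP-D3(BJ)/def2-SVP; the barrier is counted from the complex of the two partners; each number in a solvent rests on single points at the gas-phase geometries and is set against the gas phase; 0.5 kcal/mol or less counts as about the same. The calculation finds for this step a barrier of 14.6 kcal/mol in the gas phase. In acetonitrile the conductor-like model raises the barrier by 0.9 kcal/mol and SMD raises it by 0.4 kcal/mol: the second counts as about the same as in the gas phase. In toluene the conductor-like model raises the barrier by 0.5 kcal/mol and SMD raises it by 0.1 kcal/mol: both count as about the same as in the gas phase. In the conductor-like model the barrier comes out about the same in acetonitrile and in toluene: 0.4 kcal/mol apart. The charges are IAO charges. The labelled atoms are C7, N5 and S1 of the left-hand chain and C3 and C6 of the alkyne as drawn, and at them C7-C3 and S1-C6 form, and C7-N5 and C3-C6 go from triple bonds as drawn to bonds of the new ring. At the transition state the labelled atoms bear about as much charge, signs aside, as at the reactant end of the path. Take 100 steps computed alike whose labelled atoms bear about as much charge, signs aside, at the transition state: acetonitrile in the conductor-like model lowers the barrier in 46 of them, leaves it about the same in 36 and raises it in 18; this step is among the 18 with the higher barrier; in SMD acetonitrile leaves this step's barrier about the same.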